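Question: for the reaction `COc1ccc([C:5]2=[CH:7][CH:9]=[CH:8][C@@H:1]2[SiH3:6])cc1>>COc1ccc([C@@:5]2([SiH3:6])[CH:7]=[CH:9][CH:8]=[CH:1]2)cc1`, which bonds change, where does the transition state lie, and how high is the barrier?

In the reactant the silyl group, with silicon labelled Si6, sits on C1, the one saturated carbon of a five-membered ring, and C1 also carries a hydrogen. Next to C1 stands C5, which carries a para-methoxyphenyl group. C5 is doubly bonded to C7, and C9 is doubly bonded to C8. In the structure on the right, Si6 and the aryl group both stand on C5, which is now the saturated ring carbon. Si6-C5 forms and Si6-C1 breaks. C1-C8 rises to a double bond, and so does C7-C9. C5-C7 drops to a single bond, and so does C9-C8.

The step drawn here, read from left to right, is a [1,5]-sigmatropic shift of a silyl group around a cyclopentadiene ring.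

From the structures one would expect a large, polarisable silicon atom with a long bond to carbon to bridge the C1-C5 edge with ease at the saddle point. The forecaster reasoned that the aryl group on C5 would push the barrier up, because conjugation between that ring and the diene would be lost. The forecaster concluded that the path would run in a single stage, that the two bonds to silicon would change together, and that the transition state would lie near the middle of the path.

Now to the calculation. Energies are given in electronic energy at B3LYP-D3(BJ)/def2-SVP in the gas phase, unless something else is named, and a barrier is counted from the minimum at the reactant end of the path. By bond order is meant the Wiberg bond order in the IAO basis, by charge the IAO charge.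

Where does the transition state lie? The transition state comes at 56% of the stretch of the path in which the bonds change. The bonds to look at there are Si6-C5 and Si6-C1: 56% into the stretch of the path in which the bonds change, the electronic energy at B3LYP-D3(BJ)/def2-SVP in the gas phase stands at 17.1 kcal/mol above the minimum at the reactant end of the path; Si6-C5 is 2.16 Å long (bond order 0.41), Si6-C1 is 2.18 Å long (0.41). For the position of this saddle point, the blind forecast that the transition state would be central holds: the two forming and breaking bonds have made 53% of their change in bond order at the transition state, on average: by that measure (under 40% early, over 60% late) it is central; where it lies on the way, in per cent of the stretch, is another measure.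

How high is the barrier? Single-point energies on the same geometries give a barrier of 14.4 kcal/mol in electronic energy above the minimum at the reactant end of the path at ωB97M-V/def2-TZVP//B3LYP-D3(BJ)/def2-SVP in the gas phase. The level of the geometry itself gives a barrier of 17.1 kcal/mol in electronic energy above the minimum at the reactant end of the path at B3LYP-D3(BJ)/def2-SVP in the gas phase. The blind forecast of 16.0 kcal/mol for the barrier in electronic energy above the minimum at the reactant end of the path at B3LYP-D3(BJ)/def2-SVP in the gas phase was 1.1 kcal/mol too low, which counts as a hit.

Do Si6-C5 and Si6-C1 change together or one after the other? Si6-C5 is half changed at 55% of the stretch of the path in which the bonds change, and Si6-C1 is half changed at 55% of that stretch. As to the sequence, the blind forecast that the two bonds would change together along the path is left without a verdict here. The forecast that the path would run in one stage holds: along the path the bonds change in one stage.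

Look now at Si6-C5 and Si6-C1: 100% into the stretch of the path in which the bonds change, the electronic energy at B3LYP-D3(BJ)/def2-SVP in the gas phase stands at 9.1 kcal/mol above the minimum at the reactant end of the path; Si6-C5 is 1.97 Å long (bond order 0.71), Si6-C1 is 2.56 Å long (0.08). Between the two ends, the step as drawn has a reaction energy in electronic energy between the minima at the two ends of the path at B3LYP-D3(BJ)/def2-SVP in the gas phase that comes to 7.9 kcal/mol.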